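`COC(OC)[CH2:2][C:1]Cl`

Bonds to track here are H2-C1 and H2-C2, in `COC(OC)[CH2:2][C:1]Cl>>COC(OC)/[CH:2]=[CH:1]\Cl`. The step drawn here, read from left to right, is a 1,2-shift of hydrogen in a singlet carbene. Left side: the carbene carbon C1 carries chlorine and has C2 as its one other partner, with no hydrogen on it. C2 is a methylene carbon holding H2, a second hydrogen and a carbon that bears two methoxy groups. Right side: an alkene, C2 double-bonded to C1, with chlorine and the former H2 on C1, and on C2 one hydrogen and the dimethoxy carbon. Worth noting from the drawing: chlorine and the dimethoxy carbon stand cis across the double bond. New on the product side: the H2-C1 bond. Gone: the H2-C2 bond. H2 passes from C2 to C1, and C2-C1 rises to a double bond. A reaction energy is the difference between the reactant and the product, each at its lowest located minimum; all energies are electronic energies in the gas phase; both levels are run on one set of geometries, from B3LYP-D3(BJ)/def2-SVP. The reaction energy of this step is -60.1 kcal/mol at B3LYP-D3(BJ)/def2-SVP, -57.4 kcal/mol at ωB97M-V/def2-TZVP; that is a shift of +2.7 kcal/mol. Within the class, over 117 counted steps, the median shift is +3.7 kcal/mol, with eight of ten between +2.6 kcal/mol and +5.4 kcal/mol; among those counted, this step lies inside that span. With a further step of this class in hand, the class's rule gives its reaction energy at ωB97M-V/def2-TZVP as the one at B3LYP-D3(BJ)/def2-SVP plus 3.7 kcal/mol, usually to within 1.7 kcal/mol, as far as that span reaches from the median; what the margin covers is the shift's spread among the counted steps, not the error of either level. For this step the rule yields -60.1 kcal/mol plus 3.7 kcal/mol, that is -56.4 kcal/mol, against -57.4 kcal/mol at ωB97M-V/def2-TZVP; the difference, 1.0 kcal/mol, is inside the margin.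

How often such an estimate holds was counted on some computed cases of the class; for further cases it may hold less often.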